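Drawn as `[H]/[N:8]=[C:1](\C)CC.[H]/N=[C:9](/C)[NH2:4]>>[H]/N=[C:9](/C)[NH:8][C:1](C)(CC)[NH2:4]`, the step starts from two neutral molecules. In `[H]/[N:8]=[C:1](\C)CC`, the imine of butanone, C1 carries a methyl group and an ethyl group and is double-bonded to N8, which bears one hydrogen. In `[H]/N=[C:9](/C)[NH2:4]`, acetamidine, C9 carries a methyl group, the amino nitrogen N4 with its two hydrogens, and a second nitrogen, double-bonded to C9 and bearing one hydrogen. What is called its class here: steps of two public data sets, computed anew, whose bonds form, break and change in order between the same elements and in the same pattern as this one's.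

What sits at the two carbons that react? C1 has two carbon groups and N8, and it bears no hydrogen. C9 has one carbon group and two nitrogens, and it bears no hydrogen either.

Which bonds change? N4 moves from C9 to C1: C1-N4 forms and C9-N4 breaks. N8 stays on C1 and also becomes bonded to C9: C9-N8 forms and C1-N8 drops to a single bond. Two bonds form and one breaks, between four labelled atoms.

Does any hydrogen change its atom? As drawn, none does. N4 keeps its two hydrogens, N8 keeps its one, and the nitrogen double-bonded to C9 takes no part in any listed change.

What shape do the reacting atoms take on the way? In the calculation, C1, N4, C9 and N8 form a ring of four atoms at the saddle point.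

What is new in the product? In `[H]/N=[C:9](/C)[NH:8][C:1](C)([NH2:4])CC`, C1 is a saturated carbon bearing both N4 and N8, N8 links C1 to C9, and C9 bears N8 in place of N4.

On geometries from B3LYP-D3(BJ)/def2-SVP throughout: electronic energies in the gas phase, with barriers from the separated molecules. This step's barrier reads 61.3 kcal/mol at B3LYP/def2-SVP and 53.2 kcal/mol at B3LYP-D3(BJ)/def2-SVP, a move by -8.1 kcal/mol. Of its class 106 steps are computed alike: for them that move has a median of -6.7 kcal/mol, and eight of ten lie between -8.1 kcal/mol and -5.1 kcal/mol: this step lies at the lower edge of that span. For a next step of this class computed alike: add the class's median to the barrier at B3LYP/def2-SVP and allow for 1.6 kcal/mol: in eight of ten or more of these steps the sum lay that near the barrier at B3LYP-D3(BJ)/def2-SVP. On this step itself 61.3 kcal/mol with the median added gives 54.6 kcal/mol, 1.4 kcal/mol from the 53.2 kcal/mol at B3LYP-D3(BJ)/def2-SVP: within that allowance; with nothing added the two barriers lie 8.1 kcal/mol apart; this step is one of the 106 steps counted.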